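On the left of `C/[N:3]=[CH:4]/[CH:5]=[C:8](/C1CCC1)[O:1][C:7](C)=O>>C[N:3](/[CH:4]=[CH:5]\[C:8](C1CCC1)=[O:1])[C:7](C)=O`, an acetyl group sits on O1, a methyl group sits on N3, and a cyclobutyl group shares C8 with O1. The step drawn here, read from left to right, is a 1,5-shift of an acyl group from oxygen to nitrogen. The reactant is an imine and an enol acetate in one chain: N3 is double-bonded to C4, C4 is joined by a single bond to C5, C5 is double-bonded to C8, and C8 carries O1. C4 and C5 each bear one hydrogen. C7, the carbonyl carbon of the acetyl group, is bonded to O1, to its own carbonyl oxygen and to a methyl group. The product is an amide and a ketone: N3 bears the methyl group and the acetyl group and is bonded to C4, and C8 carries the cyclobutyl group and the carbonyl oxygen O1. N3-C7 forms and O1-C7 breaks. N3-C4 drops to a single bond, C4-C5 rises to a double bond, C5-C8 drops to a single bond, and C8-O1 rises to a double bond. The double bond of the product is drawn with N3 and C8 on the same side. Reaction energies are differences between the reactant and the product, each at its lowest located minimum; all energies are electronic energies in the gas phase; one set of geometries, optimised at B3LYP-D3(BJ)/def2-SVP, serves both levels. This step's reaction energy is -11.8 kcal/mol at B3LYP-D3(BJ)/def2-SVP and -9.4 kcal/mol at ωB97M-V/def2-TZVP: the reaction energy shifts by +2.4 kcal/mol. For this class (156 counted steps), the shift has a median of +2.6 kcal/mol, eight of ten from +0.7 kcal/mol to +3.4 kcal/mol; this step is among those counted and lies inside that span. For a further step of this class, the reaction energy at ωB97M-V/def2-TZVP is estimated as the one at B3LYP-D3(BJ)/def2-SVP plus 2.6 kcal/mol, with a margin of 1.9 kcal/mol (how far the span above reaches from its median); such a margin covers the move from one level to the other and says nothing of the error left at the second. This step by the rule: -11.8 kcal/mol plus 2.6 kcal/mol comes to -9.2 kcal/mol; the calculation at ωB97M-V/def2-TZVP has -9.4 kcal/mol; the difference, 0.2 kcal/mol, is inside the margin.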